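Which bonds have to change in `CC(C)C[C@@:9]1(C)[CH:3]=[CH:8][CH2:5][S:4]1(=O)=O>>CC(C)C/[C:9](C)=[CH:3]/[CH:8]=[CH2:5].O=[S:4]=O`? Start with the two that have to break: C9-S4 and C5-S4, the bonds that tie S4 into the ring. Read the reactant and you find a five-membered ring of C9, C3, C8, C5 and S4. C9 carries a methyl group and a branched four-carbon chain, C5 is a methylene carbon, and S4 carries two oxygens. What about the carbon skeleton? C3-C8 is the double bond of the ring as drawn, and on the right-hand side it drops to a single bond. C9-C3 rises to a double bond, and C8-C5 rises to a double bond too. Notice that no pair of atoms becomes newly bonded: the four ring carbons stay linked as the chain C9, C3, C8, C5, and S4 leaves with both its oxygens.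

The step drawn here, read from left to right, is a cheletropic loss of sulfur dioxide from a 3-sulfolene to a diene.

Where do the geometries come from? The saddle point and the minima on both sides were optimised at B3LYP-D3(BJ)/def2-SVP, the geometry's own level. You then keep those structures as they are and take single points at PBE0-D3(BJ)/def2-SVP and ωB97X-D/6-311+G(d,p). Two questions are open. Which way does the barrier shift at each of the other levels, and by how much? And how high is the barrier at each level?

One convention comes in here: energies are given in electronic energy at B3LYP-D3(BJ)/def2-SVP in the gas phase, unless something else is named, and a barrier is counted from the reactant at its lowest located minimum.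

Take the shifts one level at a time. Going from B3LYP-D3(BJ)/def2-SVP to PBE0-D3(BJ)/def2-SVP//B3LYP-D3(BJ)/def2-SVP, in electronic energy in the gas phase, raises the barrier, counted from the reactant at its lowest located minimum, by 7.5 kcal/mol. Now the other single point: going from B3LYP-D3(BJ)/def2-SVP to ωB97X-D/6-311+G(d,p)//B3LYP-D3(BJ)/def2-SVP, in electronic energy in the gas phase, raises the barrier, counted from the reactant at its lowest located minimum, by 8.8 kcal/mol.

And the heights themselves? Keep the order of the levels, starting from the geometry's own: with the saddle point and the minima on both sides kept as optimised at B3LYP-D3(BJ)/def2-SVP, the barrier in electronic energy above the reactant at its lowest located minimum in the gas phase comes to 22.5 kcal/mol at B3LYP-D3(BJ)/def2-SVP, 30.0 kcal/mol at PBE0-D3(BJ)/def2-SVP and 31.4 kcal/mol at ωB97X-D/6-311+G(d,p).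

Now look at the other end of the step. Where do the separate products, the diene `C=C/C=C(\C)CC(C)C` and `O=S=O`, stand against the reactant `CC(C)C[C@@]1(C)C=CCS1(=O)=O`? The calculation gives a reaction energy of 9.6 kcal/mol in electronic energy between the separate, relaxed molecules of the two sides at B3LYP-D3(BJ)/def2-SVP in the gas phase. Next comes a reaction energy of 20.1 kcal/mol in electronic energy between the separate, relaxed molecules of the two sides at PBE0-D3(BJ)/def2-SVP//B3LYP-D3(BJ)/def2-SVP in the gas phase. The remaining single point brings a reaction energy of 10.9 kcal/mol in electronic energy between the separate, relaxed molecules of the two sides at ωB97X-D/6-311+G(d,p)//B3LYP-D3(BJ)/def2-SVP in the gas phase.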